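In the reactant `C/[N:7]=[C:8](\C)[CH:4]([NH2:1])[CH2:3]C`, C4 carries three groups of interest: the amino nitrogen N1 with its hydrogen H1, the methylene carbon C3 of an ethyl group, and the imine carbon C8. C8 bears a methyl group and is doubly bonded to N7, which carries a methyl group of its own. In the product `[H]/[N:1]=[CH:4]/[C:8](C)([NH:7]C)[CH2:3]C`, the ethyl group stands on C8, the former H1 stands on N7, and N1 is doubly bonded to C4. Reading one structure against the other gives the list of changes. C4-C3 breaks and C3-C8 forms, so the ethyl group shifts between two neighbouring carbons. N1-H1 breaks and N7-H1 forms, so the hydrogen passes from one nitrogen to the other. C4-N1 rises to a double bond, and C8-N7 drops to a single bond. The reacting atoms form a ring of six atoms at the transition state.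

Several questions are open. Does the carbon shift run along with the hydrogen transfer, or does one of them go in front? Where on the path does the transition state lie? How high is the barrier?

Two conventions are needed for following the path: bond orders are Wiberg bond orders in the IAO basis, and the level is B3LYP-D3(BJ)/def2-SVP in the gas phase and the energies are given in electronic energy, unless something else is named; a barrier is counted from the minimum at the reactant end of the path.

The place to look at near the reactant end is the triangle of C3, C4 and C8, beside the position of H1 between the two nitrogens. 27% into the stretch of the path in which the bonds change, the electronic energy at B3LYP-D3(BJ)/def2-SVP in the gas phase stands at 40.0 kcal/mol above the minimum at the reactant end of the path; C3-C8 is 2.24 Å long (bond order 0.12), N7-H1 is 2.01 Å long (0.06), C4-C3 is 2.07 Å long (0.60), N1-H1 is 1.02 Å long (0.84).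

The sequence of the two carbon-carbon bonds is settled by the computed bond orders: along the path C4-C3 changes before C3-C8. For the hydrogen, along the path N1-H1 lags behind C4-C3, and along the path N1-H1 and N7-H1 change together.

The next question is the position of the energy maximum. In the calculation, the transition state lies at 65% of the stretch of the path in which the bonds change. The height of the path there comes out as a barrier of 54.7 kcal/mol in electronic energy above the minimum at the reactant end of the path at B3LYP-D3(BJ)/def2-SVP in the gas phase. A single-point energy on the same geometries yields a barrier of 59.4 kcal/mol in electronic energy above the minimum at the reactant end of the path at ωB97M-V/def2-TZVP//B3LYP-D3(BJ)/def2-SVP in the gas phase.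

Beyond the saddle point the atom to watch is H1, and with it the distances to N1 and N7. How is the hydrogen placed between its two nitrogens there, and where does the ethyl carbon stand with respect to C4 and C8? 76% into the stretch of the path in which the bonds change, the electronic energy at B3LYP-D3(BJ)/def2-SVP in the gas phase stands at 51.6 kcal/mol above the minimum at the reactant end of the path; C3-C8 is 1.79 Å long (bond order 0.69), N7-H1 is 1.43 Å long (0.39), C4-C3 is 2.28 Å long (0.13), N1-H1 is 1.22 Å long (0.50).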